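The structures come first, and they need no calculation. In `C[C:5]#[N+:4][CH2-:2]` a bare methylene end, C2, has the formal negative charge and is joined to N4, which has the formal positive charge; the other end, C5, bears a methyl group. In `C/[CH:6]=[CH:8]\C(F)(F)F` the two alkene carbons are unlike: C6 bears a methyl group and C8 a trifluoromethyl group, cis to each other.

What has to be known next? Which atoms can meet. Each end of the first molecule can reach either alkene carbon, and that gives two orientations. Path 1 is `C[C:5]#[N+:4][CH2-:2].C/[CH:6]=[CH:8]\C(F)(F)F>>C[C:5]1=[N:4][CH2:2][C@H:8](C(F)(F)F)[C@@H:6]1C`: C5-C6 and C2-C8 form. Path 2 is `C[C:5]#[N+:4][CH2-:2].C/[CH:6]=[CH:8]\C(F)(F)F>>C[C:5]1=[N:4][CH2:2][C@H:6](C)[C@@H:8]1C(F)(F)F`: C5-C8 and C2-C6 form. On both, C6-C8 drops to a single bond and N4-C5 drops from a triple to a double bond. Each product, as drawn, holds a five-membered ring. In the product of path 1 the trifluoromethyl-bearing carbon C8 is bonded to C2, and in that of path 2 it is bonded to C5.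

What could be guessed from the structures alone? The forecaster reasoned, probably mistakenly, that C2 would be the nucleophilic terminus and C5 the electrophilic one; in a simple nitrile ylide like this the nucleophilic end is usually the nitrile carbon, C5. It reasoned that the trifluoromethyl group would polarise the double bond. The larger lobe of the lowest unoccupied orbital should then lie on C6. Any charge building up should be best placed on C8. From its view of the termini, the forecaster argued that the matched pairing would join C2 to C6 and C5 to C8. The forecaster expected that path 2 would have the lower barrier.

Unless something else is named, barriers are counted from the separated molecules and given in electronic energy, in the gas phase, at ωB97M-V/def2-TZVP//B3LYP-D3(BJ)/def2-SVP. The blind forecast that path 2 would have the lower barrier does not hold: the barrier in electronic energy above the separated molecules at ωB97M-V/def2-TZVP//B3LYP-D3(BJ)/def2-SVP in the gas phase on path 2, 2.3 kcal/mol, and that on path 1, 2.1 kcal/mol, are about the same.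

Barriers leave open what the two saddle points look like, and the lengths of the forming bonds are the next thing to ask for. The optimised structures answer that one path at a time. C2-C8 at the transition state of path 1, 2.62 Å, is longer than C5-C6, 2.38 Å. C5-C8 at the transition state of path 2, 2.46 Å, is shorter than C2-C6, 2.54 Å.

A length alone leaves a question open, and the measure for it comes next. Bond orders are Wiberg bond orders in the IAO basis, at B3LYP-D3(BJ)/def2-SVP. Does the difference on path 2 mean that one forming bond has moved on from the other? At the transition state of path 2, C2-C6 and C5-C8 are about equally far along. And where do the saddle points stand along their paths? The transition state is early in both paths. Set side by side, the two paths are about the same in the mean share of their change in bond order that the two forming bonds have made and the synchronicity, all at the transition state.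

That leaves the question the barriers opened: can the two be told apart at all? The barrier in electronic energy above the separated molecules at ωB97M-V/def2-TZVP//B3LYP-D3(BJ)/def2-SVP in the gas phase of path 1 and that of path 2 lie 0.2 kcal/mol apart, which counts as about the same. Can a winner be named? Path 1 and path 2 lie too close to name a winner.

Two checks remain. Do the finished products separate the paths? The reaction energy in electronic energy between the separate, relaxed molecules of the two sides at ωB97M-V/def2-TZVP//B3LYP-D3(BJ)/def2-SVP in the gas phase on path 2, -79.2 kcal/mol, and that on path 1, -80.0 kcal/mol, are about the same. And does the comparison of barriers change at the level used for the geometries? The barrier in electronic energy above the separated molecules at B3LYP-D3(BJ)/def2-SVP in the gas phase on path 2, -1.6 kcal/mol, and that on path 1, -1.4 kcal/mol, are about the same.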